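In `Fc1cccc(/[CH:5]=[S+:3]/[O-:4])c1.CS[CH:1]=[CH2:6]>>CS[C@@H:1]1[O:4][S:3][C@H:5](c2cccc(F)c2)[CH2:6]1`, a fluorophenyl ring sits on C5 and a methylthio group sits on C1. As drawn, from left to right, this step is a 1,3-dipolar cycloaddition of a sulfine (a thiocarbonyl oxide) to an alkene.

What is each molecule? The sulfine `[O-:4]/[S+:3]=[CH:5]/c1cccc(F)c1` has a chain of three atoms, C5, S3 and O4, with a double bond drawn between C5 and S3. S3 bears the formal positive charge and O4 the formal negative charge. C5 carries one hydrogen and the aromatic ring, whose fluorine stands meta to the ring carbon attached to C5. The alkene `[CH2:6]=[CH:1]SC` has its double bond between C1 and C6. C1 carries one hydrogen and the sulfur of the methylthio group, while C6 is a methylene end with two hydrogens.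

Which bonds change? Two bonds form. C5-C6 forms between the carbon of the sulfine and the methylene end of the alkene. O4-C1 forms between the oxygen of the sulfine and the alkene carbon that bears the methylthio group. C5-S3 drops to a single bond, and C6-C1 drops to a single bond. S3 stands between C5 and O4 and forms no new bond.

What shape does the transition state have? It is endo, and its reacting atoms form a ring of five atoms.

What is new in the product `CS[C@H:1]1[CH2:6][C@@H:5](c2cccc(F)c2)[S:3][O:4]1`? It holds a saturated ring of five atoms, and the formal charges on S3 and O4 are gone. C1 now bears both O4 and the methylthio group, and C5 bears both C6 and the aromatic ring. As drawn, C1 and C5 are stereocentres.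

Electronic energies in the gas phase, barriers from the complex of the two partners; both levels on geometries from B3LYP-D3(BJ)/def2-SVP. From the separated molecules this step's barrier at B3LYP-D3(BJ)/def2-SVP reads -1.2 kcal/mol: the minus sign means that the saddle point lies below them; they first bind to a complex 12.1 kcal/mol below them, and from that complex the barriers here are counted. The depth of the complex is no sharp number here: in a double-zeta basis close partners borrow each other's basis functions, and that lowers both the complex and the transition state by a few kcal/mol against the separated molecules.

From B3LYP-D3(BJ)/def2-SVP to ωB97M-V/def2-TZVP this step's barrier goes from 10.9 kcal/mol to 16.2 kcal/mol: by +5.3 kcal/mol. The 450 steps of its class computed alike show +8.0 kcal/mol in the median for that change, eight of ten between +7.0 kcal/mol and +8.9 kcal/mol: this step lies under the lower end of that span. The barrier at B3LYP-D3(BJ)/def2-SVP with the class's median added came within 1.0 kcal/mol of the barrier at ωB97M-V/def2-TZVP in eight of ten or more of these steps: allow for as much on a next step of the class. For this step the sum is 18.9 kcal/mol and the barrier at ωB97M-V/def2-TZVP 16.2 kcal/mol: 2.7 kcal/mol apart, outside the allowance; taken as it is, the barrier at B3LYP-D3(BJ)/def2-SVP misses that at ωB97M-V/def2-TZVP by 5.3 kcal/mol; this step is itself among the 450 steps counted.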